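Look at the two reactants as drawn before you think about any energy. The hydrogen member is `C=[N:6][NH:2]/[CH:5]=[N:9]/C`, the amino member is `C=[N:6][NH:2]/[C:5](N)=[N:9]/C`. In both, N2 carries a hydrogen and is bonded to N6 on one side and to C5 on the other. N6 is doubly bonded to a methylene group. C5 is doubly bonded to N9, and N9 carries a methyl group. What is changed? Only the group on C5: a hydrogen in one reactant, an amino group in the other.

Where does C5 sit among the reacting atoms? Set reactant and product side by side, `C=[N:6][NH:2]/[CH:5]=[N:9]/C>>[H]/[N:2]=[CH:5]\[N:9](C)[N:6]=C`. N2-N6 breaks and N6-N9 forms. C5 has no part in either of these two bonds, but it is bonded to both N2 and N9. N2-C5 rises to a double bond, and C5-N9 drops to a single bond. The reacting atoms N2, C5, N9 and N6 form a ring of four atoms at the transition state, and the varied group stands on one of them.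

What would you say from the structures alone? The forecaster pictured a polar transition state, and it thought that the unit of N2, C5 and N9 would take on positive character. The forecaster reasoned that the amino lone pair could feed into C5, so that this positive character would be spread over three nitrogens. It expected this to help the transition state more than the reactant. It thought that N9 might also become a poorer acceptor for N6, but it expected the first effect to dominate. The forecaster therefore expected the amino member to have the lower barrier.

A word on conventions: energies are given in electronic energy at B3LYP-D3/TZVP in the gas phase, unless something else is named, and a barrier is counted from the reactant as the data set optimised it on its own. The energies are the RGD1 data set's own, at B3LYP-D3/TZVP; the set assigned each saddle point to its reaction with a trained classifier and reports no path followed from any of them at a DFT level; bond orders and charges are ours, at B3LYP-D3(BJ)/def2-SVP on the data set's geometries. Which member, then: the blind forecast that the amino member would have the lower barrier does not hold: the barrier in electronic energy at B3LYP-D3/TZVP in the gas phase (above the reactant as the data set optimised it on its own) for the hydrogen member, 72.0 kcal/mol, is lower than that for the amino member, 74.2 kcal/mol. As for the size of the difference, the blind forecast of 3.0 kcal/mol for the gap by which the amino member would lie below the other, both barriers taken in electronic energy at B3LYP-D3/TZVP in the gas phase (above the reactant as the data set optimised it on its own), came out 5.2 kcal/mol too large. Taken from one member to the other, the barrier in electronic energy at B3LYP-D3/TZVP in the gas phase (above the reactant as the data set optimised it on its own) of the amino member lies 2.2 kcal/mol above that of the hydrogen member.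

Now the two saddle points. You need one definition: by bond order is meant the Wiberg bond order in the IAO basis, at B3LYP-D3(BJ)/def2-SVP on the data set's geometries. On position, the transition state is central in both members, and the two members are about the same in the share of its change in bond order that N6-N9 has made and the share of its change in bond order that N2-N6 has made, all at the transition state. Within the hydrogen member, N2-N6 is further along than N6-N9 at the transition state of the hydrogen member.

How long is the breaking bond? The optimised structures show that N2-N6 at the transition state of the amino member, 2.05 Å, is shorter than that bond at the transition state of the hydrogen member, 2.13 Å. For the forming bond, N6-N9 at the transition state of the amino member, 2.00 Å, is shorter than that bond at the transition state of the hydrogen member, 2.11 Å. Where does each step come out in energy? In the calculation the reaction energy in electronic energy at B3LYP-D3/TZVP in the gas phase (between the molecules of the two sides, each as the data set optimised it on its own) for the hydrogen member, 1.2 kcal/mol, and that for the amino member, 0.5 kcal/mol, are about the same.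

And the N2-N6 distance set beside the barrier?

In this pair the lower barrier in electronic energy at B3LYP-D3/TZVP in the gas phase goes with the longer N2-N6 distance at the transition state.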